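How high is the barrier in `C1CCC=C(C[C@H]([N:4](C)CCC[CH2:1][Br:6])C(=O)O)c2c1onc2O>>n1oc2c(C(=CCCC2)C[C@H]([N+:4]2(C)CCC[CH2:1]2)C(O)=O)c1O.[Br-:6]`, and how long are the two changing bonds at the saddle point?

Seeing only the structures, the forecaster thought that two neutral groups becoming a cation and an anion should pay heavily for charge separation in the gas phase. It reasoned that nothing but the molecule itself could stabilise the developing charges. It thought that this cost should push the barrier up and make the transition state late.

Let us pause over the drawing. The change drawn is a ring closure in which an amine expels bromide from its own chain. In the reactant, N4 carries a methyl group, the four-carbon chain that ends at C1, and the carbon bearing the acid group. The ring of the product has five members, one nitrogen and four carbons. N4-C1 forms and C1-Br6 breaks.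

Back to the forecaster and the height of the barrier. The forecaster reasoned that the tether should spare the cost of approach. It also reasoned that the short ring should keep nitrogen, carbon and bromine from lying on a straight line. Bromide was thought to be a good leaving group that would lower the barrier. The forecaster thought that the acid hydrogens might reach the departing bromide and take something off the barrier.

For the lengths, the forecaster reasoned that the bromide would have to take up much of a negative charge before the new bond could repay it. It therefore expected C1-Br6 to be well stretched at the transition state and N4-C1 to be close to its final length.

Now the calculation. OrbMol v2 (a neural network potential) yielded the structures and energies. Numbers mean gas-phase electronic energy, counted from the starting minimum. The calculation yields a 25.6 kcal/mol barrier. The blind guess of 25.0 kcal/mol for the barrier proved 0.6 kcal/mol too low. Next comes a reaction energy that comes to 4.6 kcal/mol between the path's two minima, the products lying together as an ion pair. The path started from one initial conformer.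

Take the breaking bond now. The optimised structures show a C1-Br6 length of 1.96 Å at the reactant end and C1-Br6 measuring 2.55 Å in the transition structure. The forecast of 2.65 Å for C1-Br6 proved 0.10 Å too long. Wiberg bond orders stem from GFN2-xTB. The carbon-bromine bond appears as C1-Br6 with a bond order of 0.51 at the transition state.

Turn then to the new bond, which appears with N4-C1 with a bond order of 0.36. Its two lengths in the computed structures are N4-C1 measuring 1.52 Å at the path's end and N4-C1 measuring 2.02 Å at the transition state. The guess of 2.08 Å for N4-C1 ended up 0.06 Å too long. Both that figure and the computed saddle-point value lie further from the bond's final length than the forecaster's qualitative reasoning had suggested. The potential mimics ωB97M-V/def2-TZVPD. The uphill reaction energy belongs to the gas phase. A polar solvent stabilises the ammonium and bromide ions, and there such a ring closure runs downhill.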